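The bonds to make in `C[C:5](C)=[S+:6][O-:3].C[C:4]#[C:2]c1cccnc1>>C[C:5]1(C)[S:6][O:3][C:2](c2cccnc2)=[C:4]1C` are C5-C4 and O3-C2. As drawn, from left to right, this step is a 1,3-dipolar cycloaddition of a sulfine (a thiocarbonyl oxide) to an alkyne. The sulfine `C[C:5](C)=[S+:6][O-:3]` has two methyl groups on C5, which is double-bonded to S6; S6 carries a formal positive charge, and O3, bonded to S6, carries a formal negative charge. The alkyne `C[C:4]#[C:2]c1cccnc1` has a triple bond between C4 and C2, and its two ends differ: C4 carries a methyl group, while C2 carries a pyridine ring, joined through a ring carbon that is separated from the ring nitrogen by one other ring carbon. C5-S6 drops to a single bond, and C4-C2 is a double bond in the product `C[C:4]1=[C:2](c2cccnc2)[O:3][S:6][C:5]1(C)C`. That product is a neutral ring of five atoms, in the order C5, S6, O3, C2, C4: C5 now bears two methyl groups, S6 and C4; C4 bears its methyl group and C5; C2 bears O3 and the pyridine ring. Barriers from the complex of the two partners, in electronic energy, in the gas phase, on geometries optimised at B3LYP-D3(BJ)/def2-SVP. The barrier of this step: 27.7 kcal/mol at B3LYP/def2-SVP; 25.1 kcal/mol at B3LYP-D3(BJ)/def2-SVP; the move, -2.6 kcal/mol. Its class, 50 steps computed alike, has a median of -2.9 kcal/mol for that change, with eight of ten from -4.0 kcal/mol to -1.4 kcal/mol: this step lies inside that span. For a next step computed alike expect the barrier at B3LYP-D3(BJ)/def2-SVP within 1.5 kcal/mol of its barrier at B3LYP/def2-SVP plus the class's median: of the steps counted, eight of ten or more bear that out. With nothing added this step's barriers at B3LYP/def2-SVP and at B3LYP-D3(BJ)/def2-SVP lie 2.6 kcal/mol apart; once the median is added the distance is 0.3 kcal/mol (the sum: 24.8 kcal/mol): within the allowance. This step belongs to the 50 steps counted.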